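Start with what the drawing puts on and next to the reacting atoms: `CCO[C:2](=[CH2:6])[CH2:1][O:7][S@:8](=O)c1ccccc1>>CCO[C:2]([CH2:6][S:8](=O)(c1ccccc1)=[O:7])=[CH2:1]`. The step drawn here, read from left to right, is a [2,3] rearrangement of an allyl sulfinate to an allyl sulfone.

What do you see on the left? C2 carries an ethoxy group and stands between two methylene carbons. C6 is a methylene end, joined to C2 by a double bond. C1 is joined to C2 by a single bond and bears O7, and O7 links C1 to S8. S8 carries a phenyl ring and one doubly bonded oxygen besides O7, and the drawing gives this sulfur a defined configuration.

And what stands on the right? You now have a sulfone: S8 carries two doubly bonded oxygens, one of them O7, and no configuration is drawn at it. Its carbon partners are the phenyl ring and C6, a methylene between S8 and C2.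

Which bond is new? C6-S8 forms, a carbon-sulfur bond that the left side lacks. Which bond is gone? C1-O7 breaks, and O7 keeps S8 as its one partner.

What happens to the bonds in between? C2-C1 rises to a double bond, which makes C1 the methylene end of the product. C6-C2 drops to a single bond. O7-S8 rises to a double bond.

Which atoms take part? C1, C2, C6, S8 and O7 make up the ring of five atoms at the transition state.

The geometries come from B3LYP-D3(BJ)/def2-SVP and stay the same at both levels; by reaction energy is meant the difference between the reactant and the product, each at its lowest located minimum; the comparison is of electronic energies in the gas phase.

This step's reaction energy reads -8.4 kcal/mol at M06-2X/def2-TZVP and -11.1 kcal/mol at ωB97M-V/def2-TZVP; that is a shift of -2.7 kcal/mol.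

For this class (98 counted steps), the median shift is -2.1 kcal/mol, with eight of ten between -2.4 kcal/mol and -1.8 kcal/mol; not among those counted, this step lies under that span.

As to a further step of the class, its reaction energy at M06-2X/def2-TZVP less 2.1 kcal/mol stands for the one at ωB97M-V/def2-TZVP; 0.3 kcal/mol is the margin, that span's farthest reach from its median; it is the shift's spread that the margin measures: how near either level comes to the true value is another matter.

Worked on this step, -8.4 kcal/mol less 2.1 kcal/mol makes -10.5 kcal/mol, against -11.1 kcal/mol at ωB97M-V/def2-TZVP; the difference, 0.6 kcal/mol, is outside the margin; without the median shift the two values lie 2.7 kcal/mol apart.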